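Question: how high is the barrier, and what does the transition state look like, when `[CH3:6]/[N:7]=[CH:3]/O` and `N/[CH:9]=[CH:5]\N` combine to `C=NC(O)C(N)CN`?

The forecaster could see the drawn structures, the bonds that change, and the method and medium that were asked for; it could see no energy, no length and no bond order from the calculation. The structures say this much. Partner A is `[CH3:6]/[N:7]=[CH:3]/O`, which bears H6, C3, C6 and N7, and partner B is `N/[CH:9]=[CH:5]\N`, which bears C5 and C9. In partner A a methyl group stands on the nitrogen N7, and N7 is joined by a double bond to C3, the carbon with the hydroxyl group. In partner B each of the two carbons of the double bond bears an amino group. On the way to the product C3-C9 forms and H6-C5 forms, while C6-H6 breaks. In the drawn structures C3-N7 drops to a single bond, C6-N7 rises to a double bond, and C5-C9 drops to a single bond. The reacting atoms H6, C6, N7, C3, C9 and C5 make up a ring of six atoms at the transition state.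

The forecaster reasoned that this is a group transfer of the ene type, with partner A handing over its methyl hydrogen. It argued that the amino groups should make partner B rich in electrons, where such a partner should be poor in them. The forecaster judged that C3, next to oxygen and nitrogen, would take up the incoming carbon reluctantly. From this mismatch it concluded that no pathway helped by charge separation would be open and that all bonds should change evenly. The forecaster thought that a reaction of this unactivated kind would have a high intrinsic barrier, which the mismatch should push up further. For the geometry it pictured the migrating hydrogen about midway between C6 and C5, so that both partial bonds to hydrogen would be stretched and of equal length. The forecaster assumed balanced bond making and breaking and a moderately exothermic reaction, so it expected a central transition state.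

Now the calculation, beginning with the geometry of the saddle point. The hydrogen starts from a C6-H6 distance of 1.10 Å at the reactant end of the path, and the optimised saddle point has a C6-H6 distance of 1.20 Å at the transition state. On this breaking bond, the forecast of 1.40 Å for C6-H6 was 0.20 Å too long. Toward its new carbon the same hydrogen shows an H6-C5 distance of 1.71 Å, against an H6-C5 distance of 1.11 Å at the product end of the path. The blind forecast of 1.40 Å for H6-C5 at the transition state was 0.31 Å too short. The new carbon-carbon bond is found with a C3-C9 distance of 1.73 Å.

How far have the bonds come? A word on terms: by bond order is meant the Wiberg bond order in the IAO basis, by charge the IAO charge, at B3LYP-D3(BJ)/def2-SVP. In these terms C3-C9 stands at 75% of its change in bond order at the transition state, whereas H6-C5 stands at 23% of its change in bond order and C6-H6 stands at 24% of its change in bond order. The forecaster's guess that all bonds would change evenly does not hold: C3-C9 is well ahead of both bonds to hydrogen. Over all three, the three forming and breaking bonds have made 41% of their change in bond order on average. As to where the saddle point lies on the path, the blind forecast that the transition state would be central holds: the transition state is central.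

What remains is the height of the barrier. The convention is as follows: unless something else is named, an energy here is an electronic energy at ωB97M-V/def2-TZVP on geometries from B3LYP-D3(BJ)/def2-SVP in the gas phase, and a barrier is counted from the separated molecules. Splitting the saddle point into its two partners, the calculation finds 36.8 kcal/mol of electronic energy to distort partner A into its transition-state shape at B3LYP-D3(BJ)/def2-SVP in the gas phase. The other side needs 26.4 kcal/mol of electronic energy to distort partner B into its transition-state shape at B3LYP-D3(BJ)/def2-SVP in the gas phase. Against these two costs stands an electronic interaction energy of -30.0 kcal/mol between the two distorted partners at the transition state at B3LYP-D3(BJ)/def2-SVP in the gas phase. The climb itself comes out as a barrier in electronic energy above the separated molecules at ωB97M-V/def2-TZVP//B3LYP-D3(BJ)/def2-SVP in the gas phase that comes to 41.7 kcal/mol. Concerning this energy, the blind forecast of 40.0 kcal/mol for the barrier in electronic energy above the separated molecules at ωB97M-V/def2-TZVP//B3LYP-D3(BJ)/def2-SVP in the gas phase was 1.7 kcal/mol too low, which counts as a hit.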